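The bonds to make and to break, by their labels, in `N[N:2]([CH:4]=O)[CH2:8]O>>N/[N:2]=[CH:8]\O.O=[CH2:4]`: C4-H8 forms, C8-H8 breaks, N2-C4 breaks. Its class: steps of two public data sets, computed anew, in which bonds between the same elements form, break and change their order in the same pattern.

What do you have on the left? One neutral molecule, a hydrazine in which N2 carries three groups: an amino group, a formyl group and a hydroxymethyl group. C4 is the formyl carbon, and it bears one hydrogen and a doubly bonded oxygen. C8 is the carbon of the hydroxymethyl group, and it bears the hydroxyl group and two hydrogens. H8 is one of those two hydrogens. Nothing in the drawing carries a formal charge.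

Where does H8 go? It leaves C8 and ends up on C4, so the hydrogen crosses between the two carbons that N2 holds. The formyl carbon parts from N2 and takes H8 with it. At the saddle point the reacting atoms N2, C4, H8 and C8 form a ring of four atoms.

And what happens at the nitrogen? C8-N2 rises to a double bond. Which parts stay untouched? The amino group, the hydroxyl group and the oxygen on C4 keep their bonds as drawn, so the nitrogen-nitrogen bond survives the step.

What comes out? Two molecules from one. One is formaldehyde, whose carbon C4 now bears two hydrogens, the former H8 among them. The other is new by its double bond between N2 and C8, with the amino group on N2 and the hydroxyl group and one hydrogen on C8.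

Electronic energies in the gas phase, barriers from the minimum at the reactant end of the path; both levels on geometries from B3LYP-D3(BJ)/def2-SVP. This step's barrier is 68.8 kcal/mol at B3LYP/def2-SVP and 68.4 kcal/mol at B3LYP-D3(BJ)/def2-SVP: it moves by -0.4 kcal/mol. Its class, 86 steps computed alike, has a median of -0.3 kcal/mol for that change, with eight of ten from -0.7 kcal/mol to +0.2 kcal/mol: this step lies inside that span. A small median move, -0.3 kcal/mol: what counts on a next step of this class computed alike is the allowance, 0.5 kcal/mol around the barrier at B3LYP/def2-SVP with the median added: it held in eight of ten or more of these steps. For this step too the sum came within the allowance: 68.5 kcal/mol, 0.1 kcal/mol from its barrier at B3LYP-D3(BJ)/def2-SVP; taken as it is, the barrier at B3LYP/def2-SVP misses that at B3LYP-D3(BJ)/def2-SVP by 0.4 kcal/mol; this step is itself among the 86 steps counted.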